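`O=[C:9]=[CH:2]Cl.COC(=O)OC[CH:7]=[O:3]`

How high is the barrier for this ring closure, and what does its transition state look like?

The forecaster thought that O3 should reach for C9 as the softest and most electrophilic carbon in sight. Let us keep the structures in front of us and see what that thought rests on. Partner A is `O=[C:9]=[CH:2]Cl`, which bears C2 and C9, and partner B is `COC(=O)OC[CH:7]=[O:3]`, which bears O3 and C7. In partner A, C9 stands in the middle of a cumulated chain: it is double-bonded to its own oxygen on one side and to C2 on the other, and C2 bears the chlorine. In partner B, C7 is the aldehyde carbon, double-bonded to O3, and a methylene links it to the carbonate group. Two bonds form, C2-C7 and C9-O3. C2-C9 drops to a single bond, and C7-O3 drops to a single bond as well. The product holds a four-membered ring of three carbons and one oxygen, with the chlorine on one ring carbon and the carbonate side chain on another.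

Now let us follow the reasoning outward from that oxygen. The forecaster pictured the lone pair of O3 reaching toward C9, and it expected C2 to take on carbanion-like character stabilised by the chlorine. The forecaster concluded that C9-O3 should be fairly short at the transition state, and it judged that C2-C7 would still be long. The forecaster reasoned that the aldehyde would be a weak nucleophile, and it assumed that no acid would assist the carbonyl. The forecaster thought that the chlorine should lower the barrier somewhat, and it reasoned from all this toward a figure for the climb above the weakly bound complex. The forecaster judged that the transition state would be central, and it reasoned that one bond would be advanced while the other would have hardly begun.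

Now to the calculation. We will take the geometry to begin with, then the bonds and charges, then the orbitals, and the energy at the end, since that is the part you asked about. The path runs in one stage, through a saddle point with a single imaginary frequency of 426i cm-1. Of the stretching of the two forming bonds in the imaginary mode, C2-C7 makes up 28%; of the stretching of the two forming bonds in the imaginary mode, C9-O3 makes up 72%.

What about the two new contacts themselves? The optimised structure has a C2-C7 distance of 2.19 Å at the transition state, and the forecast of 2.40 Å for C2-C7 is 0.21 Å longer than the calculated value. For the other new contact the calculation has a C9-O3 distance of 1.90 Å, and the forecast of 1.70 Å for C9-O3 is 0.20 Å shorter than the calculated value. It helps to hold these beside the finished ring, which has a C2-C7 distance of 1.54 Å at the product end of the path and a C9-O3 distance of 1.37 Å.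

Lengths are one measure, and electrons give us another. The charges are IAO charges and the bond orders are of Wiberg's kind, in the IAO basis, at B3LYP-D3(BJ)/def2-SVP. The new bonds carry a C2-C7 bond order of 0.33 at the transition state and a C9-O3 bond order of 0.34. The two drawn double bonds show a C2-C9 bond order of 1.33 and a C7-O3 bond order of 1.42. Now set each new bond against its final value: C2-C7 has made 33% of its change in bond order, and C9-O3 has made 33% of its change in bond order. On average the two forming bonds stand at 33% of their change in bond order. C2-C7 and C9-O3 are about equally far along at the transition state. The forecaster expected one to be advanced and the other hardly begun, but they are more evenly matched than that. On the look of the saddle point, the blind forecast that the transition state would be central does not hold: this is an early transition state.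

Next, let us see where the charge goes, atom by atom. Partner A carries a charge of -0.38 e on C2 at the reactant end of the path and a charge of -0.32 e on C2 at the transition state. Its other reacting atom carries a charge of 0.45 e on C9 at the reactant end of the path and a charge of 0.47 e on C9 at the transition state. Since C2 has become less negative, the forecaster's guess that it would take on carbanion-like character does not hold. Partner B carries a charge of 0.27 e on C7 at the reactant end of the path and a charge of 0.23 e on C7 at the transition state. Its other reacting atom carries a charge of -0.37 e on O3 at the reactant end of the path and a charge of -0.43 e on O3 at the transition state. Over the whole of each molecule, partner A has given up 0.07 e of charge at the transition state, and partner B has taken up 0.07 e of charge at the transition state.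

Before we come to the energies, one convention needs to be clear. What follows is electronic energy at PBE0-D3(BJ)/def2-SVP on geometries from B3LYP-D3(BJ)/def2-SVP in the gas phase wherever nothing else is named, with each barrier counted from the complex of the two partners. Let us look at the frontier orbitals of each partner. Partner A has the HOMO of partner A at -6.6 eV at B3LYP-D3(BJ)/def2-SVP and the LUMO of partner A at -2.2 eV at B3LYP-D3(BJ)/def2-SVP. Partner B has the HOMO of partner B at -7.3 eV at B3LYP-D3(BJ)/def2-SVP and the LUMO of partner B at -1.0 eV at B3LYP-D3(BJ)/def2-SVP. The gap from the HOMO of partner B to the LUMO of partner A at B3LYP-D3(BJ)/def2-SVP, 5.1 eV, is smaller than the gap from the HOMO of partner A to the LUMO of partner B at B3LYP-D3(BJ)/def2-SVP, 5.5 eV.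

Now for the price of reaching the saddle point. The electronic distortion energy of partner B at B3LYP-D3(BJ)/def2-SVP in the gas phase, 9.1 kcal/mol, is smaller than that of partner A, 16.7 kcal/mol. Against that cost stands an electronic interaction energy of -12.7 kcal/mol between the two distorted partners at the transition state at B3LYP-D3(BJ)/def2-SVP in the gas phase. The 16.7 kcal/mol of electronic energy to distort partner A, the 9.1 kcal/mol of electronic energy to distort partner B and the electronic interaction energy of -12.7 kcal/mol between them add up to the barrier of 13.1 kcal/mol in electronic energy above the separated molecules at B3LYP-D3(BJ)/def2-SVP in the gas phase. Across the whole step the calculation has a -38.6 kcal/mol reaction energy in electronic energy between the minima at the two ends of the path at PBE0-D3(BJ)/def2-SVP//B3LYP-D3(BJ)/def2-SVP in the gas phase. That brings us back to your question, and the answer is a barrier in electronic energy above the complex of the two partners at PBE0-D3(BJ)/def2-SVP//B3LYP-D3(BJ)/def2-SVP in the gas phase that comes to 18.5 kcal/mol. The blind forecast of 28.0 kcal/mol for the barrier in electronic energy above the complex of the two partners at PBE0-D3(BJ)/def2-SVP//B3LYP-D3(BJ)/def2-SVP in the gas phase lies 9.5 kcal/mol over the calculated value.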